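Bonds to make and break in `C[B:2](C)[C@H:7]1[CH:8]=[CH:3][CH:6]=[C:9]1c1cccc(C#N)c1>>C[B:2](C)[C@@:9]1(c2cccc(C#N)c2)[CH:7]=[CH:8][CH:3]=[CH:6]1`: B2-C9 forms, B2-C7 breaks. The step drawn here, read from left to right, is a [1,5]-sigmatropic shift of a boryl group around a cyclopentadiene ring.

Notes on the reactant, `C[B:2](C)[C@H:7]1[CH:8]=[CH:3][CH:6]=[C:9]1c1cccc(C#N)c1`, first. It holds a ring of five carbons, read round as C7, C8, C3, C6, C9 and back to C7. C7 is the one saturated ring carbon. It carries a hydrogen and the boron atom B2. B2 also carries two methyl groups. Boron has no formal charge here. The two ring double bonds as drawn are C3-C8 and C9-C6.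

C9 is the direct ring neighbour of C7 on the side away from C8. It has no hydrogen. Its substituent is a phenyl ring with a cyano group at the meta position, the aryl ring from here on. C8, C3 and C6 each bear one hydrogen. So the boron's new partner is the aryl-bearing ring carbon right next to its old one.

The ring has to rearrange its double bonds around that change. C7-C8 rises to a double bond. C6-C3 rises to a double bond. C9-C6 drops to a single bond. C3-C8 drops to a single bond.

In the product, `C[B:2](C)[C:9]1(c2cccc(C#N)c2)[CH:7]=[CH:8][CH:3]=[CH:6]1`, C9 is the saturated ring carbon: it bears B2 and the aryl ring and no hydrogen, and C7 is now a doubly bonded carbon with its hydrogen as its one substituent. The methyl groups stay on boron, and no hydrogen changes place.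

The geometries come from B3LYP-D3(BJ)/def2-SVP; the barriers, electronic energies in the gas phase, count from the reactant at its lowest located minimum. The barrier of this step: 9.7 kcal/mol at B3LYP-D3(BJ)/def2-SVP; 10.4 kcal/mol at B3LYP-D3(BJ)/def2-TZVP; the move, +0.7 kcal/mol. That move has a median of +0.7 kcal/mol in its class (44 steps computed alike) and runs from +0.3 kcal/mol to +0.8 kcal/mol in eight of ten: this step lies inside that span. The barrier at B3LYP-D3(BJ)/def2-SVP with the class's median added came within 0.4 kcal/mol of the barrier at B3LYP-D3(BJ)/def2-TZVP in eight of ten or more of these steps: allow for as much on a next step of the class. For this step too the sum came within the allowance: 10.4 kcal/mol, 0.0 kcal/mol from its barrier at B3LYP-D3(BJ)/def2-TZVP; without the median added the miss is 0.7 kcal/mol; this step is itself among the 44 steps counted.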